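`CC(=O)Nc1cccc(C2CCN(CCCn3c(=O)c4ccc[cH:9][c:7]4[c:8](-[c:2]4[c:3]([F:1])cc(Cl)c[cH:4]4)[n:5]3)CC2)c1`

A benzene ring carrying fluorine and chlorine meets a fused ring system with adjacent ring nitrogens at the bond C2-C8 in `CC(=O)Nc1cccc(C2CCN(CCCn3c(=O)c4ccc[cH:9][c:7]4[c:8](-[c:2]4[c:3]([F:1])cc(Cl)c[cH:4]4)[n:5]3)CC2)c1`. What happens here is the passage of two linked aromatic rings through one plane. The chlorine stands on the ring atom opposite C2, on the line of the axis, while the carbon bonded to C7 in the outer benzene ring of the fused system carries H9. The carbonyl group and the other ring nitrogen lie at the far side of the fused system, and from that nitrogen a propyl chain leads to a piperidine nitrogen; the piperidine in turn bears a phenyl ring with an acetylamino group. The source of both energies and geometries is the neural network potential OrbMol v2. The inspection begins with the atoms that flank the axis. Of the four atoms beside the axis, C3 bears a fluorine, C4 bears a hydrogen, C7 belongs to a fused ring and N5 is bare. The drawing leaves several matters open. Which atoms pass each other as the rings cross the plane? How tightly do the fluorine and N5 approach, and how tightly do H4 and H9? Does the axis bond itself give way? What does the crossing cost, and does the finish lie level with the start? The torsion comes first. At the outset the twist about C2-C8 is about 60°, at the top 12°, at the finish about 65°. At the top C3 faces N5 and C4 faces C7. At the top the torsion angle C3-C2-C8-C7 comes to -166°. A second flat form, C3 beside C7, was left out. The contacts in the crossing form can now be read. Where C3 passes N5, F1···N5 closes to 2.52 Å at the top. At the top, where C4 meets C7, H4···H9 is down to 1.64 Å. The geometry at the axis completes the account of the shape. C2-C8 passes from 1.49 Å at the outset to 1.50 Å at the top and to 1.49 Å at the finish. The angle C3-C2-C8 passes from 121° through 122° at the top to 122°. The potential approximates ωB97M-V in def2-TZVPD. The energetic account rests on that footing. Gas-phase electronic energy is meant, counted from the starting form. The crossing requires a barrier of 11.8 kcal/mol. The path started from one initial conformer. The step ends 1.2 kcal/mol above its start. The profile also gives 10.6 kcal/mol for the reverse step.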